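In `COC(=O)[N:5]=[N+:3]=[N-:4].CC(=O)N[C:1](C)=[CH2:2]>>COC(=O)[N:5]1[N:3]=[N:4][CH2:2][C@@:1]1(C)NC(C)=O`, two bonds form: N5-C1 and N4-C2. The azide `COC(=O)[N:5]=[N+:3]=[N-:4]` offers its two end nitrogens, N5 and N4, and the alkene `[CH2:2]=[C:1](C)NC(C)=O` offers its two carbons, C1 and C2. The new ring has five atoms: N5, N3, N4, C2 and C1. In the drawn product, C1-C2 drops to a single bond, and N5-N3 drops to a single bond as well. The other member of the pair combines the same azide with `[CH2:2]=[C:1](C)C`. The one change lies on C1, an atom that gains a bond. Both members keep a methyl group there; beside it, the acetamido member carries an acetamido group attached through its nitrogen, and the methyl member carries a second methyl group. C2, the methylene end, bears no varied group. How high is the barrier in each member? What happens to N5-C1, the new bond at the carbon that holds the group, and what happens to N4-C2, the new bond at the methylene end? What charge sits on the reacting atoms?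

For the energies, unless something else is named, an energy here is an electronic energy at ωB97M-V/def2-TZVP on geometries from B3LYP-D3(BJ)/def2-SVP in the gas phase and a barrier is counted from the complex of the two partners. In the calculation, going from the methyl member to the acetamido member raises the barrier in electronic energy above the complex of the two partners at ωB97M-V/def2-TZVP//B3LYP-D3(BJ)/def2-SVP in the gas phase by 2.3 kcal/mol, from 23.7 kcal/mol to 26.0 kcal/mol.

The transition states come next, and the charges are IAO charges and the bond orders are of Wiberg's kind, in the IAO basis, at B3LYP-D3(BJ)/def2-SVP. As for the position on the path, the transition state is early in both members. The group stands on C1. The bond to ask about next is N5-C1. The calculation finds that N5-C1 at the transition state of the acetamido member, 2.30 Å, is longer than that bond at the transition state of the methyl member, 2.25 Å. The new bond at the methylene end is then N4-C2, and here N4-C2 at the transition state of the methyl member, 2.13 Å, is longer than that bond at the transition state of the acetamido member, 2.09 Å. Each member can also be read by itself. N5-C1 at the transition state of the acetamido member, 2.30 Å, is longer than N4-C2, 2.09 Å, and at the transition state of the acetamido member, N5-C1 is less advanced than N4-C2. For the other member of the pair, N4-C2 at the transition state of the methyl member, 2.13 Å, is shorter than N5-C1, 2.25 Å.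

The charges are read atom by atom, beginning with the carbon that holds the group. On this atom, the charge on C1 at the transition state of the acetamido member, 0.18 e, is more positive than that at the transition state of the methyl member, 0.11 e. At the nitrogen joining it, the charge on N5 at the transition state of the methyl member, -0.25 e, is more positive than that at the transition state of the acetamido member, -0.28 e. At the methylene end, the charge on C2 at the transition state of the methyl member, -0.30 e, and that at the transition state of the acetamido member, -0.32 e, are about the same.

Where does the step end? Each path closes on its five-membered ring, and for these two products the reaction energy in electronic energy between the minima at the two ends of the path at ωB97M-V/def2-TZVP//B3LYP-D3(BJ)/def2-SVP in the gas phase for the methyl member, -27.9 kcal/mol, is lower than that for the acetamido member, -24.1 kcal/mol. One pair of barriers remains, taken on the geometries themselves. The calculation also gives a barrier for the acetamido member of 21.6 kcal/mol in electronic energy above the complex of the two partners at B3LYP-D3(BJ)/def2-SVP in the gas phase. Beside it stands a barrier for the methyl member of 18.6 kcal/mol in electronic energy above the complex of the two partners at B3LYP-D3(BJ)/def2-SVP in the gas phase.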